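Look first at what the forecaster could see: the two structures, the bonds that change, the level and the medium, and it could see no number of the calculation. You start from the same place, with the step as drawn: `C[C@@:4]12OC[C@@H:9]1[CH2:7]2>>C[C:4]1=[CH:7][CH2:9]CO1`.

What do you find on the left? C4 carries the methyl group and the ring oxygen, and it is bonded to both C7 and C9. C4, C7 and C9 make a three-membered ring. C4, the oxygen, a methylene carbon and C9 make a four-membered ring, so the two rings share the C4-C9 edge. C7 carries two hydrogens, H7 among them, and C9 carries one. On the right stands a single five-membered ring holding the oxygen, C4, C7, C9 and that methylene carbon. What has to happen? C4-C9 breaks, C7-H7 breaks, C9-H7 forms and C4-C7 rises to a double bond.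

What would a chemist make of that? The forecaster reasoned that the shared bond C4-C9 was the weakest link. It argued that a hydrogen bridging two carbons over a stretching carbon-carbon bond should be costly. It reasoned that stretching C4-C9 should open both small rings at once and offset that cost. It expected the oxygen and the methyl group on C4 to ease the radical or cationic character developing there. The forecaster pictured C4-C9 largely broken at the transition state with the hydrogen roughly midway and C7-H7 stretched. The forecaster judged this transition state to be central. It guessed a length for each of those two bonds and a barrier from that balance of cost and relief.

How high is the climb? For the energies, note that barriers are counted from the minimum at the reactant end of the path; unless something else is named they are given in electronic energy, in the gas phase, at ωB97M-V/def2-TZVP//B3LYP-D3(BJ)/def2-SVP. Overall the step comes with a reaction energy of -32.5 kcal/mol in electronic energy between the minima at the two ends of the path at ωB97M-V/def2-TZVP//B3LYP-D3(BJ)/def2-SVP in the gas phase. For the climb itself, the calculation gives a 65.0 kcal/mol barrier in electronic energy above the minimum at the reactant end of the path at ωB97M-V/def2-TZVP//B3LYP-D3(BJ)/def2-SVP in the gas phase. The blind forecast of 40.0 kcal/mol for the barrier in electronic energy above the minimum at the reactant end of the path at ωB97M-V/def2-TZVP//B3LYP-D3(BJ)/def2-SVP in the gas phase was 25.0 kcal/mol too low.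

Next come the lengths, starting with the departing hydrogen. Here you find C7-H7 at 1.10 Å at the reactant end of the path and C7-H7 at 1.43 Å at the transition state. The forecast of 1.30 Å for C7-H7 was 0.13 Å too short.

And the edge shared by the two rings? The optimised structures have C4-C9 at 1.51 Å at the reactant end of the path and C4-C9 at 1.54 Å at the transition state. The forecast of 2.25 Å for C4-C9 was 0.71 Å too long.

Where does the hydrogen land? On the receiving carbon the computed geometry has C9-H7 at 1.21 Å and C9-H7 at 1.10 Å at the product end of the path. Which motion carries the imaginary mode? The optimised structure has a single imaginary frequency of 665i cm-1. Of the stretching of the three forming and breaking bonds in the imaginary mode, C7-H7 makes up 72%.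

One convention comes before the bonding: charges are IAO charges and bond orders are Wiberg bond orders in the IAO basis, at B3LYP-D3(BJ)/def2-SVP. How far has each bond come? Across the three forming and breaking bonds you find a bond order of 0.57 for C9-H7 at the transition state, a bond order of 0.34 for C7-H7 and a bond order of 0.87 for C4-C9. The future double bond carries a bond order of 1.10 for C4-C7. C7-H7 stands at 64% of its change in bond order. C9-H7 stands at 60% of its change in bond order. C4-C9 stands at 6% of its change in bond order. On average the three forming and breaking bonds stand at 43% of their change in bond order.

What about charge on the hydrogen in transit? You can read H7 with a charge of 0.13 e at the reactant end of the path and H7 with a charge of 0.22 e at the transition state. On the carbon it leaves, the calculation has C7 with a charge of -0.29 e at the reactant end of the path and C7 with a charge of -0.37 e at the transition state.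

Now the course of the step. The path runs in two stages through a single transition state, with no minimum between them. As for the sequence, along the path C7-H7 changes before C4-C9.

That leaves the position of the transition state on the path. The blind forecast that the transition state would be central holds: this is a central transition state.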